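The difluoromethyl member: `FC(F)[C:4]1=[C:3](Cl)[C:5](=[O:1])[C:9](=[O:10])[O:7]1>>[O+:10]#[C-:9].FC(F)[C:4](=[O:7])[C:3](Cl)=[C:5]=[O:1]`

The isopropyl member: `CC(C)[C:4]1=[C:3](Cl)[C:5](=[O:1])[C:9](=[O:10])[O:7]1>>CC(C)[C:4]([C:3](Cl)=[C:5]=[O:1])=[O:7].[C-:9]#[O+:10]`

As drawn, from left to right, either reaction is a loss of carbon monoxide from a furan-2,3-dione to an alpha-oxoketene.

One group separates the two starting materials: C4 carries a difluoromethyl group in the difluoromethyl member and an isopropyl group in the isopropyl member. The rest of the drawing is shared. Each molecule is a five-membered ring of O7, C4, C3, C5 and C9. C3 bears a chlorine and shares the ring double bond with C4. C5 carries the carbonyl oxygen O1, and C9 carries the carbonyl oxygen O10 and is bonded to the ring oxygen O7.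

In both reactions two bonds break, O7-C9 and C9-C5, and C9 and O10 leave as carbon monoxide. No new link between atoms forms. In the open chain, O7-C4 rises to a double bond, C3-C4 drops to a single bond, and C5-C3 rises to a double bond; in the carbon monoxide, C9-O10 rises to a triple bond.

The changed group sits on C4, next to O7, one end of the breaking O7-C9 bond. C4 itself is part of two bonds whose drawn order changes. In the organic product, C4 is a ketone carbon that holds the changed group, and C3 keeps its chlorine and forms the ketene unit with C5 and O1.

For either member a barrier is the height above the reactant at its lowest located minimum; both levels use one set of geometries, optimised at B3LYP-D3(BJ)/def2-SVP; every barrier below is an electronic energy in the gas phase; no lower barrier is named where the two lie within 1.0 kcal/mol.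

At B3LYP-D3(BJ)/def2-SVP the barrier is 28.6 kcal/mol for the difluoromethyl member and 30.7 kcal/mol for the isopropyl member; between the two lies a gap of 2.1 kcal/mol, the difluoromethyl member being the lower.

At ωB97M-V/def2-TZVP one finds a barrier of 28.7 kcal/mol for the difluoromethyl member and of 31.0 kcal/mol for the isopropyl member; the gap is 2.3 kcal/mol, and the lower barrier is the difluoromethyl member's.

From B3LYP-D3(BJ)/def2-SVP to ωB97M-V/def2-TZVP the difluoromethyl member's barrier moves by +0.1 kcal/mol and the isopropyl member's by +0.3 kcal/mol; the gap between the two, counted as the isopropyl member's barrier less the difluoromethyl member's, changes from +2.1 kcal/mol to +2.3 kcal/mol, by 0.2 kcal/mol.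

Over 345 counted pairs, made of 238 reactions of this class, barriers move by 0.7 kcal/mol in the median, gaps by 0.5 kcal/mol, each taken without its sign; in eight of ten pairs the gap moves by 1.9 kcal/mol at most; among the 196 pairs with a called gap at B3LYP-D3(BJ)/def2-SVP the order is the same at ωB97M-V/def2-TZVP for 171, the other way round for 2 and too close to call for 23; the count takes in this pair too.

Should a further pair of this class come up, the gap at B3LYP-D3(BJ)/def2-SVP stands for the gap at ωB97M-V/def2-TZVP, give or take 1.9 kcal/mol in eight cases of ten; the barriers themselves move somewhat further: 0.7 kcal/mol in the median against 0.5 kcal/mol, less than twice as far; none of these numbers says how accurate either level is.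

Worked on this pair: a move of 0.2 kcal/mol, within the allowance of 1.9 kcal/mol; the order of the two holds, with the difluoromethyl member the lower at B3LYP-D3(BJ)/def2-SVP as at ωB97M-V/def2-TZVP.

How often such an estimate holds was counted on some computed cases of the class; for further cases it may hold less often.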